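How high is the barrier between this radical and its new ring? You have the step as drawn here: `c1ccc(-c2cc(-c3ccc(-n4nnc(OC[CH:2]=[CH2:8])[c:5]4)cc3)cc(-c3ccccn3)n2)nc1>>c1ccc(-c2cc(-c3ccc(-n4nnc5[c:5]4[C@H:2]([CH2:8])CO5)cc3)cc(-c3ccccn3)n2)nc1`. In kind, the step is an attack of an aryl radical on an allyl group that closes a five-membered ring.

Start with the left-hand structure. Where is the unpaired electron? On C5, a carbon of the triazole ring. C5 is bonded to a ring nitrogen, and that nitrogen carries a benzene ring leading on to a pyridine with two pyridyl groups. On the other side, C5 is bonded to the ring carbon that bears the oxygen. From that oxygen runs the allyl group: a methylene, then C2, then the terminal C8.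

Now compare the right-hand structure. C2-C5 forms, and C8-C2 turns into a single bond. C8 is now a methylene end with the unpaired electron. The product has a new five-membered ring sharing an edge with the triazole, and the oxygen and its methylene are members of that ring.

So how far apart are the two carbons at the saddle point? The optimised structure shows C2-C5 measuring 2.23 Å at the transition state, alongside a C8-C2 distance of 1.35 Å at the saddle. For comparison, the new bond in the product shows C2-C5 at 1.51 Å at the path's product end.

And the double bond, how does it change across the step? You can read it in three pictures: a C8-C2 distance of 1.33 Å in the path's first minimum, then a C8-C2 distance of 1.35 Å at the saddle, then a C8-C2 distance of 1.48 Å in the path's last minimum.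

Before the height comes a word on the energies: barriers count from the reactant-side minimum, as gas-phase free energy (1 atm, 298 K, low modes treated after Grimme). Both geometries and energies were obtained with OrbMol v2, a neural network potential.

So, our opening question: closing the ring costs a barrier of 3.2 kcal/mol. Where does the step finish? The balance is a reaction energy of -28.1 kcal/mol from one end of the path to the other. One starting conformer stands behind the barrier. The potential imitates ωB97M-V with def2-TZVPD.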